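In `C[C:6](=[S:2])[O:9][c:5]1ccc(-c2ccoc2)cc1>>C[C:6]([S:2][c:5]1ccc(-c2ccoc2)cc1)=[O:9]`, a methyl group sits on C6 and a benzene ring sits on O9, bonded through its carbon C5. As drawn, from left to right, this step is a 1,3 shift of an aryl group from oxygen to sulfur in O-aryl thiono compounds. The reactant `C[C:6](=[S:2])[O:9][c:5]1ccc(-c2ccoc2)cc1` is a thiono ester: C6 holds S2 by a double bond and O9 by a single bond. The product `C[C:6](=[O:9])[S:2][c:5]1ccc(-c2ccoc2)cc1` is a thioester: C6 holds O9 by a double bond and S2 by a single bond, and S2 carries the benzene ring. Reactant and product are isomers, built from the same atoms joined in a different way. O9, C6 and S2 form a chain of three atoms with C6 in the middle on both sides of the reaction, and C5 is bonded to one end of this chain in the reactant and to the other end in the product. On the product side, C5-S2 is the new bond, and C5-O9 is gone. C6-S2 drops to a single bond, and O9-C6 rises to a double bond. In the reactant, S2 has C6 as its one partner; in the product, O9 has C6 as its one partner. C5 has two ring carbons as neighbours, each bearing one hydrogen. The ring position para to C5 bears a furan ring. The furan is a five-membered ring with one oxygen, attached through a carbon that has no bond to that oxygen. Neither structure carries a formal charge. The comparison is of electronic energies in the gas phase; by reaction energy is meant the difference between the reactant and the product, each at its lowest located minimum; both levels are run on one set of geometries, from B3LYP-D3(BJ)/def2-SVP. This step's reaction energy is -11.2 kcal/mol at B3LYP-D3(BJ)/def2-SVP and -12.2 kcal/mol at ωB97M-V/def2-TZVP, a shift of -1.0 kcal/mol. Among the 253 steps counted for this class, the shift has its median at -1.4 kcal/mol; -1.9 kcal/mol to -1.0 kcal/mol holds eight of ten; among those counted, this step lies at the upper end of that span. Given a further step of the class, its reaction energy at B3LYP-D3(BJ)/def2-SVP less 1.4 kcal/mol stands for the one at ωB97M-V/def2-TZVP, usually to within 0.5 kcal/mol (how far that span reaches from its median); that margin is on the change of level alone. Applied to this step, the rule turns -11.2 kcal/mol into -12.6 kcal/mol (less 1.4 kcal/mol); the value computed at ωB97M-V/def2-TZVP is -12.2 kcal/mol, 0.4 kcal/mol away, inside the margin; if the 1.4 kcal/mol is left out, the gap comes to 1.0 kcal/mol.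

How often such an estimate holds was counted on some computed cases of the class; for further cases it may hold less often.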